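Which bonds change in `CC(=O)[N-:4][N+:9](C)=[CH2:8].c1coc([C:2]#[CH:3])c1>>CC(=O)[N:4]1[N:9](C)[CH2:8][C:2](c2ccco2)=[CH:3]1`, and how far does its barrier depend on the kind of calculation behind it?

Two bonds have to be made, C8-C2 and N4-C3. The step drawn here, read from left to right, is a 1,3-dipolar cycloaddition of an azomethine imine to an alkyne. Take the partners one at a time. The azomethine imine is `[CH2:8]=[N+:9](C)[N-:4]C(C)=O`, with N4, N9 and C8 as its chain of three reacting atoms. N4 bears an acetyl group and the formal negative charge. N9 bears a methyl group and the formal positive charge, and it is joined by a double bond to C8, a methylene end. The alkyne is `[CH:3]#[C:2]c1ccco1`, with a triple bond between C2 and C3. C3 is the terminal carbon and bears one hydrogen, while C2 bears a furan ring through the ring carbon next to the oxygen. In the product, `CC(=O)[N:4]1[CH:3]=[C:2](c2ccco2)[CH2:8][N:9]1C`, the two new bonds close a five-membered ring of N4, N9, C8, C2 and C3, and both nitrogens are neutral. C8-N9 drops to a single bond, and C2-C3 is now a double bond.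

Both barriers are electronic energies in the gas phase, counted from the separated molecules, on geometries from B3LYP-D3(BJ)/def2-SVP. 5.0 kcal/mol at B3LYP-D3(BJ)/def2-SVP, 8.8 kcal/mol at B3LYP-D3(BJ)/def2-TZVP: this step's barrier moves by +3.8 kcal/mol between the two. Computed alike, 392 steps of its class show a median move of +4.2 kcal/mol; eight of ten are found in the span from +3.2 kcal/mol to +5.2 kcal/mol: this step lies inside that span. For a next step computed alike expect the barrier at B3LYP-D3(BJ)/def2-TZVP within 1.0 kcal/mol of its barrier at B3LYP-D3(BJ)/def2-SVP plus the class's median: in the class itself that held for eight of ten or more of the steps. The bare distance between this step's two barriers is 3.8 kcal/mol; the class's median added gives a sum of 9.2 kcal/mol, 0.4 kcal/mol away: within the allowance. This step is itself among the 392 steps counted.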